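`CCO[c:4]1nc[cH:1][n:8][n:9]1.Fc1ccccc1[C:6]#[CH:5]`

Start with what is drawn on the atoms that will react. The ring on the left has six atoms, three of them nitrogen. C4 carries an ethoxy group and has N9 as a ring neighbour, and its other neighbour is the third ring nitrogen. C1 carries a hydrogen and has N8 as a ring neighbour. Now look at the other partner: C6 carries a phenyl ring with a fluorine beside the point of attachment, and C5 is the end of the triple bond, with its hydrogen. Here is the step as drawn: `CCO[c:4]1nc[cH:1][n:8][n:9]1.Fc1ccccc1[C:6]#[CH:5]>>CCO[c:4]1nc[cH:1][c:6](-c2ccccc2F)[cH:5]1.[N:8]#[N:9]`. What changes? C4-C5 and C1-C6 are new bonds, while C4-N9 and N8-C1 break. N8 and N9 leave as dinitrogen. In the new ring, C5 with its hydrogen stands between the carbon with the ethoxy group and the carbon with the fluorophenyl group.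

What is open? Does the path stop anywhere between its two ends? How high is the saddle point? And is there one answer to that height, or several?

As drawn, from left to right, this step is a Diels-Alder reaction of a triazine or pyridazine with an alkyne in which dinitrogen leaves in the same kinetic step. From the saddle point the path followed at this level leads down to the aromatic ring and dinitrogen and passes the bicyclic adduct's geometry without stopping at a minimum.

So you have one saddle point to talk about, and you need to say how its height is counted. Here is the setting: the setting, unless another is named: electronic energy, ωB97M-V/def2-TZVP//B3LYP-D3(BJ)/def2-SVP, the gas phase, with a barrier measured from the separated molecules. For this saddle point, the calculation arrives at a barrier that comes to 25.9 kcal/mol in electronic energy above the separated molecules at ωB97M-V/def2-TZVP//B3LYP-D3(BJ)/def2-SVP in the gas phase.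

What happens when the level of theory is the thing you vary? Keeping the structures of the saddle point and of the minima on both sides as B3LYP-D3(BJ)/def2-SVP gave them, the barrier in electronic energy above the separated molecules in the gas phase is 22.8 kcal/mol at B3LYP-D3(BJ)/def2-SVP, 19.5 kcal/mol at PBE0-D3(BJ)/def2-SVP, 22.4 kcal/mol at PBE0-D3(BJ)/def2-TZVP, 29.3 kcal/mol at ωB97X-D/def2-TZVP and 25.9 kcal/mol at ωB97M-V/def2-TZVP.

How far does each level sit from the one that supplied the geometries? Take them one at a time. With B3LYP-D3(BJ)/def2-SVP as the reference, PBE0-D3(BJ)/def2-SVP//B3LYP-D3(BJ)/def2-SVP gives a barrier, counted from the separated molecules, that is 3.3 kcal/mol lower, in electronic energy in the gas phase. What about the next one? With B3LYP-D3(BJ)/def2-SVP as the reference, PBE0-D3(BJ)/def2-TZVP//B3LYP-D3(BJ)/def2-SVP moves the barrier, counted from the separated molecules, by no more than 0.4 kcal/mol, in electronic energy in the gas phase: the two values count as about the same. And the third? With B3LYP-D3(BJ)/def2-SVP as the reference, ωB97X-D/def2-TZVP//B3LYP-D3(BJ)/def2-SVP gives a barrier, counted from the separated molecules, that is 6.5 kcal/mol higher, in electronic energy in the gas phase.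

Where does the step lead? This step has a -92.0 kcal/mol reaction energy in electronic energy between the minima at the two ends of the path at B3LYP-D3(BJ)/def2-SVP in the gas phase. The same path has a -96.4 kcal/mol reaction energy in electronic energy between the minima at the two ends of the path at ωB97M-V/def2-TZVP//B3LYP-D3(BJ)/def2-SVP in the gas phase.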